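All the forecaster could see were the drawn structures and the bonds that change, and it could see no number from the calculation. The drawing it worked from is this: `c1(C)c(O[c:2]2c(cc[cH:3][cH:1]2)OCCn2c([nH]c(cc2)=O)=O)c(c2cc(C#N)ccc2c1)C.F[C:5](F)F>>O=c1[nH]c(n(cc1)CCOC1=CC=[CH:3][C@@H:1]([C:5](F)(F)F)[C:2]1Oc1c(c2c(ccc(c2)C#N)cc1C)C)=O`. The change drawn is an attack of a small carbon radical on a ring carbon of a six-membered aromatic ring. The six-membered ring has oxygens on two neighbouring carbons: C2 carries the aryloxy oxygen, and the carbon beside it carries the oxygen of the side chain. C1 is a ring carbon with one hydrogen, bonded to C2 and C3. In the product C1 holds its hydrogen and the trifluoromethyl carbon C5, so C1-C5 forms, and C2-C1 and C1-C3 each drop to a single bond.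

To the forecaster, the trifluoromethyl radical would be reactive and strongly electrophilic, and the ring would be electron-rich. The forecaster reasoned that the spin left behind would sit partly on C2, and that its oxygen would stabilise it. It expected a markedly exothermic addition because a strong carbon-carbon bond would form. That should make the transition state early and reactant-like. Some charge transfer from the ring to the radical should lower it further. The lost aromatic character would still carry a cost, so the forecaster expected a real barrier above the separated species. Attraction between the radical and the large substrate should offset part of that cost. The forecaster expected C1-C5 to be stretched past a normal single bond at so early a transition state. The ring carbon C1 should have begun to pyramidalise only slightly.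

Then the calculation. From here on, energies are gas-phase electronic energy, counted from the isolated molecules. Behind energies and structures stands OrbMol v2 (a neural network potential). The step has a 2.7 kcal/mol barrier; the blind guess of 3.0 kcal/mol for the barrier lies 0.3 kcal/mol over the calculated value. The step as a whole comes with a reaction energy of -22.4 kcal/mol between the isolated, relaxed molecules of both sides. The path began from one starting conformer.

Bond by bond, the ring of the reactant shows C2-C1 of length 1.38 Å at the path's reactant end and C1-C3 measuring 1.39 Å at the reactant end. Those same two bonds appear as C2-C1 measuring 1.41 Å in the transition structure and C1-C3 measuring 1.41 Å in the transition structure. Then come C2-C1 measuring 1.50 Å in the path's last minimum and C1-C3 measuring 1.50 Å at the end of the path. The new bond itself shows C1-C5 at 1.54 Å at the end of the path. The same pair of carbons also appears with C1-C5 measuring 2.18 Å in the transition state, and the guess of 2.32 Å for C1-C5 is 0.14 Å longer than the calculated value. The potential approximates ωB97M-V with def2-TZVPD. To agree with DFT on similar steps, the energy of the separated reactants was raised by four tenths of a kcal/mol.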